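For the step `C[C:3]([CH:6]=[CH2:4])=[CH2:7].C[C:5](C)=[S:9]>>C[C:3]1=[CH:6][CH2:4][C:5](C)(C)[S:9][CH2:7]1`, which bonds change, what is its barrier in two kinds of calculation, and what allowance belongs to a next step of its class? The step drawn here, read from left to right, is a hetero-Diels-Alder reaction of a diene with a thiocarbonyl compound. In the diene `C[C:3]([CH:6]=[CH2:4])=[CH2:7]`, a methyl group sits on C3, the inner carbon next to the methylene end C7; the other inner carbon, C6, bears one hydrogen, and C4 is the second methylene end. In the thiocarbonyl compound `C[C:5](C)=[S:9]`, C5 bears two methyl groups and is double-bonded to S9, which carries no substituent. C4-C5 forms and C7-S9 forms. C5-S9, C3-C7 and C4-C6 each drop to a single bond, and C6-C3 rises to a double bond. The product `C[C:3]1=[CH:6][CH2:4][C:5](C)(C)[S:9][CH2:7]1` holds a new six-membered ring, in which C5 bears its two methyl groups beside S9 and C4, and S9 links C5 to C7. The geometries come from B3LYP-D3(BJ)/def2-SVP; the barriers, electronic energies in the gas phase, count from the separated molecules. 8.7 kcal/mol at B3LYP-D3(BJ)/def2-SVP, 15.4 kcal/mol at ωB97M-V/def2-TZVP: this step's barrier moves by +6.7 kcal/mol between the two. Its class, 148 steps computed alike, has a median of +6.1 kcal/mol for that change, with eight of ten from +3.9 kcal/mol to +7.2 kcal/mol: this step lies inside that span. The ωB97M-V/def2-TZVP barrier of a next step computed alike is estimated from its B3LYP-D3(BJ)/def2-SVP barrier by adding the class's median, and 2.2 kcal/mol is the allowance: of the steps counted, eight of ten or more bear that out. Left as it stands, this step's 8.7 kcal/mol at B3LYP-D3(BJ)/def2-SVP lies 6.7 kcal/mol from its barrier at ωB97M-V/def2-TZVP; the sum comes to 14.8 kcal/mol with the median, 0.6 kcal/mol away: within the allowance. This step does not belong to the 148 steps counted.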